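Start with the drawing, `C[C:9]1=[N+:5]([O-:6])CCC1.C/[CH:2]=[CH:7]\C=O>>C[C@@:9]12CCC[N:5]1[O:6][C@@H:2](C)[C@H:7]2C=O`, and with what sits on the atoms that react. C9 carries a methyl group and stands in a ring, doubly bonded to N5. N5 bears the positive formal charge and also O6, which bears the negative one. Three methylene groups close the ring from N5 back to C9. On the other partner, C2 carries a methyl group, and C7, its neighbour across the double bond, carries the formyl group.

As drawn, from left to right, this step is a 1,3-dipolar cycloaddition of a nitrone to an alkene. The bond C9-C7 forms, and O6-C2 forms in the same step. C9-N5 drops to a single bond, and C7-C2 drops to a single bond. The product holds two five-membered rings that share one bond, and its formal charges are gone. The saddle point at issue has the exo shape and is s-trans at the formyl group.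

All of that comes from the drawing, and it leaves the energy open. What has to be known? How high is the barrier of this saddle point? Is it one number, or does it shift when the same geometries meet another level? How far does a surrounding solvent move it?

A barrier needs fixed terms: here the level is ωB97M-V/def2-TZVP//B3LYP-D3(BJ)/def2-SVP in the gas phase, energies are told in electronic energy and a barrier is measured from the separated molecules, save where something else is named. On those terms the calculation assigns this step a 5.8 kcal/mol barrier above the separated molecules, in electronic energy at ωB97M-V/def2-TZVP//B3LYP-D3(BJ)/def2-SVP in the gas phase.

A sceptic asks next what belongs to the molecules and what belongs to the method, and the first thing to do is to hold the geometries still. With the saddle point and the minima on both sides kept as optimised at B3LYP-D3(BJ)/def2-SVP, the barrier in electronic energy above the separated molecules in the gas phase comes to 3.8 kcal/mol at B3LYP-D3(BJ)/def2-SVP, 8.1 kcal/mol at B3LYP-D3(BJ)/def2-TZVP, 4.0 kcal/mol at M06-2X/6-311+G(d,p), 5.4 kcal/mol at PBE0-D3(BJ)/def2-TZVP and 5.8 kcal/mol at ωB97M-V/def2-TZVP.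

The reference for any shift is the level at which the geometries were optimised. Three shifts can be read against that reference. First, from B3LYP-D3(BJ)/def2-SVP to B3LYP-D3(BJ)/def2-TZVP//B3LYP-D3(BJ)/def2-SVP the barrier, counted from the separated molecules, rises by 4.3 kcal/mol; both barriers are in electronic energy in the gas phase. Next, from B3LYP-D3(BJ)/def2-SVP to M06-2X/6-311+G(d,p)//B3LYP-D3(BJ)/def2-SVP the barrier, counted from the separated molecules, moves by 0.2 kcal/mol: the two values count as about the same; both barriers are in electronic energy in the gas phase. Then, from B3LYP-D3(BJ)/def2-SVP to PBE0-D3(BJ)/def2-TZVP//B3LYP-D3(BJ)/def2-SVP the barrier, counted from the separated molecules, rises by 1.6 kcal/mol; both barriers are in electronic energy in the gas phase.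

Two solvents and two continuum models remain to be tried. Take the first solvent: at B3LYP-D3(BJ)/def2-SVP, in electronic energy, a conductor-like polarizable continuum model of acetonitrile in place of the gas phase raises the barrier, counted from the separated molecules, by 2.5 kcal/mol. With its other model, at B3LYP-D3(BJ)/def2-SVP, in electronic energy, the SMD (solvation model based on density) continuum model of acetonitrile in place of the gas phase raises the barrier, counted from the separated molecules, by 2.4 kcal/mol. Turning to the second solvent, at B3LYP-D3(BJ)/def2-SVP, in electronic energy, a conductor-like polarizable continuum model of toluene in place of the gas phase raises the barrier, counted from the separated molecules, by 1.2 kcal/mol. With its other model, at B3LYP-D3(BJ)/def2-SVP, in electronic energy, the SMD (solvation model based on density) continuum model of toluene in place of the gas phase raises the barrier, counted from the separated molecules, by 2.1 kcal/mol.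

Where does the step lead, once the new ring is closed? The step shows a reaction energy of -8.1 kcal/mol between the minima at the two ends of the path, in electronic energy at B3LYP-D3(BJ)/def2-SVP in the gas phase. The step carries a reaction energy of -17.2 kcal/mol between the minima at the two ends of the path, in electronic energy at ωB97M-V/def2-TZVP//B3LYP-D3(BJ)/def2-SVP in the gas phase.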